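The bonds to be made and broken can be read off `FC(F)(F)[C:3]#[CH:8].C[B:4](Cl)[Cl:5]>>C[B:4](Cl)/[CH:8]=[C:3](/C(F)(F)F)[Cl:5]`: C8-B4 forms, C3-Cl5 forms, and B4-Cl5 breaks. The step drawn here, read from left to right, is a haloboration of an alkyne, boron and the halogen adding to one side over four centres. Partner A is `[CH:8]#[C:3]C(F)(F)F`, which bears C3 and C8, and partner B is `C[B:4](Cl)[Cl:5]`, which bears B4 and Cl5.

Look at what sits on the reacting atoms. C3 carries the trifluoromethyl group and C8 carries a hydrogen. Boron keeps its methyl group and its second chlorine through the step. C8 and C3 start out joined by a triple bond and finish joined by a double bond, with boron now on C8 and Cl5 on C3. Cl5 has to travel from boron across to C3, while boron takes hold of C8. All of this is one drawn change, and the drawing leaves the details open.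

How long are the three bonds at the saddle point? The optimised structure has 1.77 Å for C8-B4 and 2.48 Å for C3-Cl5 and 1.94 Å for B4-Cl5 at the transition state, and it carries a single imaginary frequency of 320i cm-1. For comparison, the ends of the path have B4-Cl5 at 1.76 Å at the reactant end of the path, C8-B4 at 1.56 Å at the product end of the path and C3-Cl5 at 1.74 Å. Which bond carries the motion across the saddle point? Of the stretching of the three forming and breaking bonds in the imaginary mode, C3-Cl5 makes up 50%.

Lengths alone give no common scale for bonds between different atoms, so bond orders come next. Charges are IAO charges and bond orders are Wiberg bond orders in the IAO basis, at B3LYP-D3(BJ)/def2-SVP. The bond order of C8-B4 at the transition state, 0.55, is larger than that of C3-Cl5, 0.19. The two alkyne carbons show a bond order of 2.27 for C8-C3 at the transition state.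

How far has each bond come on its way? C8-B4 has covered 53% of the way to its product bond order, and C3-Cl5 has covered 18% of the way to its product bond order. B4-Cl5 has covered 34% of the way to its product bond order. At the transition state, C3-Cl5 is less advanced than C8-B4, and at the transition state, B4-Cl5 is less advanced than C8-B4. Along the path C3-Cl5 and B4-Cl5 change together.

Where does the saddle point lie between the two ends? The three forming and breaking bonds have made 35% of their change in bond order on average at the transition state, and this is an early transition state. The path runs in one stage.

Which partner hands over electrons on the way up? Partner A has given up 0.23 e of charge at the transition state, and partner B has taken up 0.23 e of charge at the transition state.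

What does it cost to bend each partner into the shape it has at the saddle point? Energies now enter the story. Energies are given in electronic energy at B3LYP-D3(BJ)/def2-TZVP//B3LYP-D3(BJ)/def2-SVP in the gas phase, unless something else is named, and a barrier is counted from the complex of the two partners. The electronic distortion energy of partner B at B3LYP-D3(BJ)/def2-SVP in the gas phase, 22.0 kcal/mol, is larger than that of partner A, 12.8 kcal/mol. Against that cost stands an electronic interaction energy of -15.0 kcal/mol between the two distorted partners at the transition state at B3LYP-D3(BJ)/def2-SVP in the gas phase.

How high is the climb from the complex? Keeping the structures of the saddle point and of the minima on both sides as B3LYP-D3(BJ)/def2-SVP gave them, the barrier in electronic energy above the complex of the two partners in the gas phase is 25.2 kcal/mol at B3LYP-D3(BJ)/def2-SVP, 26.4 kcal/mol at B3LYP/6-31G(d), 26.5 kcal/mol at M06-2X/6-31G(d), 22.5 kcal/mol at PBE0-D3(BJ)/def2-TZVP and 26.8 kcal/mol at B3LYP-D3(BJ)/def2-TZVP.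

Where does the step end? It finishes with a reaction energy of -16.8 kcal/mol at B3LYP-D3(BJ)/def2-TZVP//B3LYP-D3(BJ)/def2-SVP in the gas phase, in electronic energy, between the minima at the two ends of the path.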